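Which groups sit on the reacting atoms can be read off the reaction as drawn: `O=[S@:5]1[O:8][CH2:4][CH:6]=[CH:2][C@@H:9]1c1ccccn1>>O=[S:5]=[O:8].c1ccc(/[CH:9]=[CH:2]\[CH:6]=[CH2:4])nc1`. As drawn, from left to right, this step is a retro-hetero-Diels-Alder loss of sulfur dioxide from a sultine to a diene. The reactant, `O=[S@:5]1[O:8][CH2:4][CH:6]=[CH:2][C@@H:9]1c1ccccn1`, is a six-membered ring of S5, O8, C4, C6, C2 and C9. S5 is a stereocentre: beside its ring bonds to O8 and C9 it carries an exocyclic oxygen, joined by a double bond. C9, also a stereocentre, bears one hydrogen and a pyridine ring, attached through the carbon next to the pyridine nitrogen. Its ring neighbour C2 is one end of the ring's carbon-carbon double bond, C2-C6. C4 is a methylene group between O8 and C6. Two bonds break, C9-S5 and C4-O8, and the six-membered ring opens. C2-C6 drops to a single bond, C9-C2 and C6-C4 each rise to a double bond, and O8-S5 rises to a double bond. One product is sulfur dioxide, `O=[S:5]=[O:8]`, in which S5 bears two double bonds to oxygen and no carbon. The other is the open-chain diene `[CH2:4]=[CH:6]/[CH:2]=[CH:9]\c1ccccn1`, in which C4 is a methylene end and the new C9-C2 double bond is drawn Z. In this class one molecule passes through the saddle point; level, geometries and harmonic frequencies: B3LYP-D3(BJ)/def2-SVP; an ideal gas, 298.15 K, 1 atm; barriers count from the reactant at its lowest located minimum. Zero-point energy, thermal enthalpy and entropy all change on the way up; the first two changes, and minus the temperature times the third, make the electronic barrier a free energy of activation. For this step the calculation gives 22.9 kcal/mol in electronic energy and 21.3 kcal/mol in free energy: its correction is -1.6 kcal/mol. Among 324 steps of this class the correction runs from -2.3 kcal/mol to -1.2 kcal/mol in four cases of five, with -1.9 kcal/mol as its median; the step told here lies inside that range. To estimate a further step of this class, take 1.9 kcal/mol off its electronic barrier and expect to be within 0.7 kcal/mol, as for at least four in five counted steps. Here: 22.9 kcal/mol less 1.9 kcal/mol leaves 21.0 kcal/mol, against 21.3 kcal/mol computed: 0.3 kcal/mol apart, inside the margin.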